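The dipole `[CH:3]#[N+:6][O-:4]` is a chain of three atoms: C3, which carries one hydrogen, then N6 with a formal positive charge, then O4 with a formal negative charge. The alkene `C[C:9](C)=[CH:5]c1ccccc1` has two unlike ends. C9 carries two methyl groups. C5 carries a hydrogen and the phenyl ring.

Which bonds can form? The two ends of the dipole meet the two alkene carbons, and this can happen in two orientations. In the methyl-bearing carbon at carbon path, C3-C9 forms and O4-C5 forms, which leads to `C[C:9]1(C)[CH:3]=[N:6][O:4][C@H:5]1c1ccccc1`. In the methyl-bearing carbon at oxygen path, C3-C5 forms and O4-C9 forms, which leads to `CC1(C)ON=C[C@@H]1c1ccccc1`. Either product is a ring of five atoms in which the former alkene bond is drawn single and the carbon-nitrogen bond is drawn double.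

What would one expect from the structures alone? The forecaster reasoned that the phenyl ring on C5 and the two methyl groups on C9 would each support developing charge at their own carbon. It thought that these two influences would largely cancel, so that polarity should leave the question open. The forecaster argued that space around the reacting carbons should decide instead. It reasoned that the carbon end of the dipole would need the closer contact, and that the two methyl groups on C9 would stand where that end must approach. The oxygen end was thought to be compact and to tolerate the methyl groups on C9. The forecaster expected that the path with oxygen at the methyl-bearing carbon would have the lower barrier, and it expected the margin to be moderate since the dipole carbon carries only a hydrogen.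

For the energies, what follows is electronic energy at ωB97M-V/def2-TZVP on geometries from B3LYP-D3(BJ)/def2-SVP in the gas phase wherever nothing else is named, with each barrier counted from the separated molecules. On the order of the two barriers, the blind forecast that the methyl-bearing carbon at oxygen path would have the lower barrier holds: the barrier in electronic energy above the separated molecules at ωB97M-V/def2-TZVP//B3LYP-D3(BJ)/def2-SVP in the gas phase on the methyl-bearing carbon at oxygen path, 14.5 kcal/mol, is lower than that on the methyl-bearing carbon at carbon path, 18.2 kcal/mol. The blind forecast of 2.5 kcal/mol for the gap by which the methyl-bearing carbon at oxygen path would lie below the other, both barriers taken in electronic energy above the separated molecules at ωB97M-V/def2-TZVP//B3LYP-D3(BJ)/def2-SVP in the gas phase, came out 1.2 kcal/mol too small, which counts as a hit.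

How do the two saddle points look? In each, the reacting atoms form a ring of five atoms. The optimised structure has C3-C9 at 2.16 Å and O4-C5 at 2.49 Å at the transition state of the methyl-bearing carbon at carbon path. Its rival shows C3-C5 at 2.20 Å and O4-C9 at 2.40 Å at the transition state of the methyl-bearing carbon at oxygen path.

How far have the new bonds come? Here the bond orders are of Wiberg's kind, in the IAO basis, at B3LYP-D3(BJ)/def2-SVP. By that count, the mean share of their change in bond order that the two forming bonds have made at the transition state of the methyl-bearing carbon at carbon path, 26%, and that at the transition state of the methyl-bearing carbon at oxygen path, 26%, are about the same. As for the position along the path, the transition state is early in both paths.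

How evenly do the bonds change? On this question, the synchronicity at the transition state of the methyl-bearing carbon at oxygen path, 0.82, is larger than that at the transition state of the methyl-bearing carbon at carbon path, 0.75.

Where do the products lie? In the calculation, the reaction energy in electronic energy between the separate, relaxed molecules of the two sides at ωB97M-V/def2-TZVP//B3LYP-D3(BJ)/def2-SVP in the gas phase on the methyl-bearing carbon at oxygen path, -51.0 kcal/mol, is lower than that on the methyl-bearing carbon at carbon path, -47.9 kcal/mol.

What do the geometries' own energies say? There, the barrier in electronic energy above the separated molecules at B3LYP-D3(BJ)/def2-SVP in the gas phase on the methyl-bearing carbon at oxygen path, 10.3 kcal/mol, is lower than that on the methyl-bearing carbon at carbon path, 12.9 kcal/mol.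

That leaves the fork itself. Between the two barriers, the barrier in electronic energy above the separated molecules at ωB97M-V/def2-TZVP//B3LYP-D3(BJ)/def2-SVP in the gas phase of the methyl-bearing carbon at oxygen path lies 3.7 kcal/mol below that of the methyl-bearing carbon at carbon path. In the end, the methyl-bearing carbon at oxygen path is favoured over the methyl-bearing carbon at carbon path, of the paths computed.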